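Where along its path does the saddle point of this step lie, and how does that compare with other steps of its kind?

Start at the reactant end of the path, before any bond has started to change, and take the whole step as drawn: `CS(=O)(=O)[c:9]1[cH:3][cH:10][c:13]([O:7][CH2:4][CH:2]=[CH2:11])[cH:12][cH:5]1>>CS(=O)(=O)[C:9]1=[CH:3][C@H:10]([CH2:11][CH:2]=[CH2:4])[C:13](=[O:7])[CH:12]=[CH:5]1`.

The step drawn here, read from left to right, is a Claisen-type [3,3]-sigmatropic rearrangement of an allyl vinyl or allyl aryl ether, sulfide or amine.

At the reactant end the molecule is `[CH2:11]=[CH:2][CH2:4][O:7][c:13]1[cH:10][cH:3][c:9](S(C)(=O)=O)[cH:5][cH:12]1`, an ether. Its oxygen, O7, joins two carbons: C13, a member of a benzene ring, and C4, the methylene carbon of an allyl group. The allyl chain runs from C4 to C2 and on to C11, a terminal methylene, and C2 and C11 share the double bond. The chain carries no further group on C4, C2 or C11.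

Now walk round the ring from C13: C10, C3, C9, C5, C12, and back to C13. C9 stands straight across the ring from C13 and carries a methylsulfonyl group. The four remaining ring carbons, C10, C3, C5 and C12, each carry one hydrogen. C10 is a neighbour of the oxygen-bearing C13. C3 stands between C10 and C9, so the carbon with the methylsulfonyl group is the next-but-one ring atom from C10.

The product end is `[CH2:4]=[CH:2][CH2:11][C@H:10]1[CH:3]=[C:9](S(C)(=O)=O)[CH:5]=[CH:12][C:13]1=[O:7]`. Compare the two structures and the new connections can be read directly. C10-C11 forms and O7-C4 breaks, so the allyl group is now held by the atom that was its far terminus, and C4 has become the terminal methylene. Along the chain, C4-C2 rises to a double bond and C2-C11 drops to a single bond. At the oxygen, C13-O7 rises to a double bond, giving a ketone, and C10-C13 drops to a single bond.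

C10 now bears its hydrogen, C11, C13 and C3, and is a stereocentre as drawn. The carbon ring keeps its six members but is no longer aromatic: C10-C3 drops to a single bond, C3-C9 rises to a double bond, C9-C5 drops to a single bond, and C5-C12 rises to a double bond. The methylsulfonyl group stays on C9.

At the saddle point of this step, O7, C4, C2, C11, C10 and C13 form a six-membered ring in a chair shape, and the four bonds C10-C3, C3-C9, C9-C5 and C5-C12 lie outside it.

Energies are electronic, at B3LYP-D3(BJ)/def2-SVP in the gas phase, counted from the minimum at the reactant end of the path; how far a bond has come means the share made of its change in Wiberg bond order between the path's two ends.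

The step has a barrier of 34.3 kcal/mol and a reaction energy of +13.8 kcal/mol.

At the saddle point C10-C11 measures 2.21 Å (bond order 0.36) and O7-C4 measures 2.16 Å (bond order 0.27).

The 2,117 steps of its class, computed alike, have a median of 44% for how far the two forming and breaking bonds have come at the saddle point, and eight of ten lie between 37% and 54%; here it is 55% on the mean: this step lies at the upper edge of that span, within a point of its end.

Up to a reaction energy of -16.3 kcal/mol, their median, these steps make up the more downhill half, with saddle points at a median of 41%; the other half at 46%: in this class the bonds have come less far at the saddle points of the more downhill steps; this step is of the less downhill half.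

Three classes, computed alike and ordered by their median reaction energies, each with that median and, behind it, the median of how far the bonds have come at its saddle points: a 1,3-dipolar cycloaddition of an azide to an alkyne, 145 steps: -66.6 kcal/mol, 22%; this step's class, 2,117 steps: -16.3 kcal/mol, 44%; a [1,5]-sigmatropic hydrogen shift, 508 steps: -3.4 kcal/mol, 49%.

On a next step of this step's class allow for 10 points to either side of the class's median: eight of ten or more of its steps lie within that; less far the more downhill that next step is.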